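`C[C:5]1(C)[N:3]=[N:6][C:4](C[N+](=O)[O-])(C[N+](=O)[O-])[S:7]1`

With C5-N3 and N6-C4 to be broken in `C[C:5]1(C)[N:3]=[N:6][C:4](C[N+](=O)[O-])(C[N+](=O)[O-])[S:7]1>>C[C:5](C)=[S+:7][C-:4](C[N+](=O)[O-])C[N+](=O)[O-].[N:3]#[N:6]`, what stands on each side of this step, and what changes at the labelled atoms?

As drawn, from left to right, this step is a loss of dinitrogen from a 2,5-dihydro-1,3,4-thiadiazole to a reactive thiocarbonyl ylide, which goes on to a thiirane in the Barton-Kellogg olefination.

On the left stands one molecule with no net charge, built on a five-membered ring of two carbons, two nitrogens and one sulfur. Within this ring, S7 is the sulfur, and N3 and N6 are joined by a double bond. N3 holds on to the ring through its bond to C5, and N6 through its bond to C4. C5 carries two methyl groups. C4 carries two nitromethyl groups, each a methylene unit bearing a nitro group.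

On the right stand two molecules, and every atom of the reactant reappears in one of them, with N3 and N6 in the small one and all the others in the large one. The small one is dinitrogen, in which N3-N6 rises to a triple bond. The large one is the open-chain ylide, whose backbone runs from C5 through S7 to C4. No bond on this side joins two atoms that were apart in the ring. C5-S7 rises to a double bond, which leaves the two methyl groups on a doubly bonded carbon. S7 bears a formal positive charge in the ylide. C4, now parted from N6, bears a formal negative charge and keeps both of its nitromethyl groups.

The two reaction energies told here are taken between the separate, relaxed molecules of the two sides, as the product side's energy less the reactant side's; the class is one in which one molecule becomes two; energies, geometries and harmonic frequencies alike come from B3LYP-D3(BJ)/def2-SVP, gas phase; 298.15 K, every species an ideal gas at 1 atm.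

This step's reaction energy: 6.9 kcal/mol in electronic energy, -8.8 kcal/mol in free energy; the correction is -15.7 kcal/mol.

-13.2 kcal/mol is the entropy term by itself: splitting one molecule into two trades vibration for translation and rotation; beside the entropy term stands -2.5 kcal/mol of zero-point energy and thermal enthalpy.

Over 8,144 computed steps of every class in which one molecule becomes two (up to 24 non-hydrogen atoms), around a median of -15.1 kcal/mol, four in five of the corrections lie from -17.1 kcal/mol to -13.3 kcal/mol; for a similar step of a class not counted here: take 15.1 kcal/mol off its electronic reaction energy; margin 2.0 kcal/mol. That margin comes from the steps counted, most of which lose a small molecule, and does not hold for every class: many steps that split a molecule take off about 18 kcal/mol.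

In this one class 31 steps are counted: median correction -15.2 kcal/mol, four fifths of them between -16.4 kcal/mol and -14.6 kcal/mol; this step's own correction lies inside that range.

Knowing the class sharpens the estimate: take 15.2 kcal/mol off the electronic reaction energy of a further step to reach the one in free energy, margin 1.2 kcal/mol (how far that range reaches from its median); such a margin covers the correction alone and says nothing of how accurate either reaction energy is.

For this step the coarser estimate is -8.2 kcal/mol, the computed value -8.8 kcal/mol: 0.6 kcal/mol away, inside the coarser rule's margin of 2.0 kcal/mol.

By the class's rule the estimate is 6.9 kcal/mol less 15.2 kcal/mol, or -8.3 kcal/mol: a gap of 0.5 kcal/mol to the computed -8.8 kcal/mol, inside that rule's margin of 1.2 kcal/mol; here the class's rule comes nearer. B3LYP-D3(BJ)/def2-SVP puts this step's electronic reaction energy too high: on the same geometries ωB97M-V/def2-TZVP gives +4.0 kcal/mol.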